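At the saddle point six reacting atoms stand in a ring, and that ring is where the bonds change, so the first thing to look at is the reaction as drawn: `Br[C:7]([CH:9]=[CH2:5])=[CH2:8].N#Cc1ccc(C[CH:2]=[O:6])cc1>>N#Cc1ccc(C[C@H:2]2[CH2:5][CH:9]=[C:7](Br)[CH2:8][O:6]2)cc1`. What can be trusted from the drawing alone? C5, C9, C7 and C8 are the four-carbon chain of `[CH2:5]=[CH:9][C:7](=[CH2:8])Br`, with bromine on C7. C2 and O6 are the aldehyde carbon and oxygen of `N#Cc1ccc(CC=O)cc1`.

The step drawn here, read from left to right, is a hetero-Diels-Alder reaction of a diene with a heterodienophile.

Which bonds have to change? C5-C2 forms, and C8-O6 forms. C2-O6 drops to a single bond, as do C5-C9 and C7-C8, while C9-C7 rises to a double bond. Both ends of the chain are then bound to the aldehyde unit, and the drawn product `N#Cc1ccc(C[C@H]2CC=C(Br)CO2)cc1` carries a six-membered ring with bromine on its remaining double bond.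

The drawing holds no energy, and a sceptic stops there to ask where the structures in any energy come from. The saddle point is an endo structure. It was located, like the minima on both sides, at B3LYP-D3(BJ)/def2-SVP in gas phase, and every other level here is a single point on those structures. Two questions stay open. What barrier does each level assign to this one saddle point? And how far does each number stand from the value at the level of the geometry?

First the convention: unless something else is named, an energy here is an electronic energy at B3LYP-D3(BJ)/def2-SVP in the gas phase and a barrier is counted from the separated molecules. For the starting figure the calculation gives a barrier of 17.0 kcal/mol at B3LYP-D3(BJ)/def2-SVP in the gas phase, in electronic energy, above the separated molecules.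

Is that figure tied to its basis set? The first single point brings a barrier of 21.4 kcal/mol at B3LYP-D3(BJ)/def2-TZVP//B3LYP-D3(BJ)/def2-SVP in the gas phase, in electronic energy, above the separated molecules. What does a different method on the same structures report? The second single point comes to a barrier of 20.5 kcal/mol at M06-2X/6-31G(d)//B3LYP-D3(BJ)/def2-SVP in the gas phase, in electronic energy, above the separated molecules. One more level remains to be asked, and its single point yields a barrier of 24.0 kcal/mol at ωB97M-V/def2-TZVP//B3LYP-D3(BJ)/def2-SVP in the gas phase, in electronic energy, above the separated molecules.

What of the two ends of the step, whatever the saddle point between them does? The optimised minima carry a -30.0 kcal/mol reaction energy at B3LYP-D3(BJ)/def2-SVP in the gas phase, in electronic energy, between the separate, relaxed molecules of the two sides. The first single point assigns a -23.2 kcal/mol reaction energy at B3LYP-D3(BJ)/def2-TZVP//B3LYP-D3(BJ)/def2-SVP in the gas phase, in electronic energy, between the separate, relaxed molecules of the two sides. The second assigns a -36.4 kcal/mol reaction energy at M06-2X/6-31G(d)//B3LYP-D3(BJ)/def2-SVP in the gas phase, in electronic energy, between the separate, relaxed molecules of the two sides. The third assigns a -30.4 kcal/mol reaction energy at ωB97M-V/def2-TZVP//B3LYP-D3(BJ)/def2-SVP in the gas phase, in electronic energy, between the separate, relaxed molecules of the two sides.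

How far, then, does each barrier stand from the starting figure? Taking the levels in the same order, from B3LYP-D3(BJ)/def2-SVP to B3LYP-D3(BJ)/def2-TZVP//B3LYP-D3(BJ)/def2-SVP the barrier, counted from the separated molecules, rises by 4.4 kcal/mol; both barriers are in electronic energy in the gas phase. For the second single point, from B3LYP-D3(BJ)/def2-SVP to M06-2X/6-31G(d)//B3LYP-D3(BJ)/def2-SVP the barrier, counted from the separated molecules, rises by 3.5 kcal/mol; both barriers are in electronic energy in the gas phase. And for the third, from B3LYP-D3(BJ)/def2-SVP to ωB97M-V/def2-TZVP//B3LYP-D3(BJ)/def2-SVP the barrier, counted from the separated molecules, rises by 7.0 kcal/mol; both barriers are in electronic energy in the gas phase.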